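Student: One saddle point seems to come with several barriers, so which number is "the barrier" of this step?

Tutor: Let us begin with the structures, `C/[N+:2]([O-:9])=[CH:6]/C#N.C[C:1](C)=[N:8]C1CC1>>C[N:2]1[O:9][N:8](C2CC2)[C:1](C)(C)[C@@H:6]1C#N`. In the left-hand molecule, C6 carries a hydrogen and the cyano group and is double-bonded to N2. That nitrogen carries a methyl group and O9, with a formal positive charge on N2 and a formal negative charge on O9. In its partner, C1 carries two methyl groups and is double-bonded to N8, and N8 carries the cyclopropyl group. On the right-hand side, C6-C1 and O9-N8 are new bonds. C6-N2 drops to a single bond, and C1-N8 drops to a single bond. The product holds a five-membered ring made of N2, O9, N8, C1 and C6. In the calculated transition state the reacting atoms form a ring of five atoms, and its shape is endo.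

The step drawn here, read from left to right, is a 1,3-dipolar cycloaddition of a nitrone to an imine.

This way round is one of two ways in which these two partners could add; calculation alone does not settle which way such partners take in an experiment.

Now your question splits into three smaller ones. How high does the saddle point stand above the two separated molecules? Does that height stay put as we go from one kind of energy to the next? And where does the path end?

Before any number, here is the setting, unless another is named: electronic energy, ωB97M-V/def2-TZVP//B3LYP-D3(BJ)/def2-SVP, the gas phase, with a barrier measured from the separated molecules. The bare electronic energy is the natural place to start. On that footing, the step has a barrier that comes to 33.8 kcal/mol in electronic energy above the separated molecules at ωB97M-V/def2-TZVP//B3LYP-D3(BJ)/def2-SVP in the gas phase.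

Zero-point energy is the vibrational energy that a molecule keeps even in its lowest vibrational level. With that term included, the step has a barrier that comes to 35.0 kcal/mol in electronic energy with zero-point energy above the separated molecules at ωB97M-V/def2-TZVP//B3LYP-D3(BJ)/def2-SVP in the gas phase. Going from electronic energy to electronic energy with zero-point energy at B3LYP-D3(BJ)/def2-SVP in the gas phase raises the barrier, counted from the separated molecules, by 1.2 kcal/mol.

Enthalpy is the next kind on our way. Here the step has a barrier that comes to 34.1 kcal/mol in enthalpy above the separated molecules at ωB97M-V/def2-TZVP//B3LYP-D3(BJ)/def2-SVP in the gas phase. Going from electronic energy to enthalpy at B3LYP-D3(BJ)/def2-SVP in the gas phase moves the barrier, counted from the separated molecules, by 0.3 kcal/mol: the two values count as about the same.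

Then comes free energy, where the step has a barrier that comes to 49.0 kcal/mol in free energy (harmonic, 1 atm) above the separated molecules at ωB97M-V/def2-TZVP//B3LYP-D3(BJ)/def2-SVP in the gas phase. Going from electronic energy to free energy (harmonic, 1 atm) at B3LYP-D3(BJ)/def2-SVP in the gas phase raises the barrier, counted from the separated molecules, by 15.2 kcal/mol.

Now keep the standard state and change only the treatment of the low modes. That version of the step has a barrier that comes to 49.4 kcal/mol in free energy (low modes after Grimme, 1 atm) above the separated molecules at ωB97M-V/def2-TZVP//B3LYP-D3(BJ)/def2-SVP in the gas phase.

The last switch is the standard state itself. With the harmonic treatment, the step has a barrier that comes to 47.1 kcal/mol in free energy (harmonic, 1 M) above the separated molecules at ωB97M-V/def2-TZVP//B3LYP-D3(BJ)/def2-SVP in the gas phase. With the Grimme treatment of the low modes, it has a barrier that comes to 47.5 kcal/mol in free energy (low modes after Grimme, 1 M) above the separated molecules at ωB97M-V/def2-TZVP//B3LYP-D3(BJ)/def2-SVP in the gas phase.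

So each of these is a correct barrier of the same saddle point, provided its label travels with it.

That leaves the end of the path, at the product. The step shows a 17.9 kcal/mol reaction energy in electronic energy between the minima at the two ends of the path at B3LYP-D3(BJ)/def2-SVP in the gas phase. The path ends with an 8.2 kcal/mol reaction energy in electronic energy between the minima at the two ends of the path at ωB97M-V/def2-TZVP//B3LYP-D3(BJ)/def2-SVP in the gas phase.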